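Start with the two structures as drawn. In `c1ccc([N+:3](=[CH2:2])[O-:7])cc1` the nitrogen N3 carries the phenyl group and a formal positive charge. It is double-bonded to the bare methylene carbon C2 and single-bonded to O7, which holds a formal negative charge. In `N#CC[CH:5]=[CH2:4]` the double bond joins the bare methylene end C4 to C5, and C5 carries the cyanomethyl group.

Which end of the double bond meets which end of the unit C2, N3, O7? There are two ways of joining them. In one, C2-C5 and O7-C4 form, the substituted carbon ends up bonded to carbon, and the five-membered ring of `N#CC[C@H:5]1[CH2:4][O:7][N:3](c2ccccc2)[CH2:2]1` closes. In the other, C2-C4 and O7-C5 form, the substituted carbon ends up bonded to oxygen, and the five-membered ring of `N#CC[C@H]1CCN(c2ccccc2)O1` closes. Each way goes by two names, endo and exo, and the exo paths end at `N#CC[C@@H]1CON(c2ccccc2)C1` and `N#CC[C@@H]1CCN(c2ccccc2)O1` in the same order. These are the mirror images of the products drawn above, but the hand drawn is arbitrary, as each path gives both enantiomers. That makes four paths from one pair of molecules. For how far a bond has come, by bond order is meant the Wiberg bond order in the IAO basis, at B3LYP-D3(BJ)/def2-SVP.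

How far have the new bonds come on the endo substituted carbon at carbon path? The optimised saddle point has lengths of 2.18 Å for C2-C5 and 2.15 Å for O7-C4 at the transition state of the endo substituted carbon at carbon path, with a synchronicity of 0.93 at the transition state of the endo substituted carbon at carbon path. On average the two forming bonds stand at 37% of their change in bond order at the transition state of the endo substituted carbon at carbon path.

How high does that saddle point stand? For all energies here, the level is ωB97M-V/def2-TZVP//B3LYP-D3(BJ)/def2-SVP in the gas phase and the energies are given in electronic energy, unless something else is named; a barrier is counted from the separated molecules. This path has a barrier on the endo substituted carbon at carbon path of 7.8 kcal/mol in electronic energy above the separated molecules at ωB97M-V/def2-TZVP//B3LYP-D3(BJ)/def2-SVP in the gas phase.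

What of the exo substituted carbon at carbon path, which forms the same two bonds? Its saddle point shows lengths of 2.20 Å for C2-C5 and 2.14 Å for O7-C4 at the transition state of the exo substituted carbon at carbon path, and C2-C5 and O7-C4 are about equally far along at the transition state of the exo substituted carbon at carbon path. The calculation adds a synchronicity of 0.95 at the transition state of the exo substituted carbon at carbon path. On average the two forming bonds stand at 37% of their change in bond order at the transition state of the exo substituted carbon at carbon path. This path comes to a barrier on the exo substituted carbon at carbon path of 9.3 kcal/mol in electronic energy above the separated molecules at ωB97M-V/def2-TZVP//B3LYP-D3(BJ)/def2-SVP in the gas phase.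

Now the other way of joining the atoms, under its endo name. The transition state here has lengths of 2.14 Å for C2-C4 and 2.19 Å for O7-C5 at the transition state of the endo substituted carbon at oxygen path, along with a synchronicity of 0.88 at the transition state of the endo substituted carbon at oxygen path. On average the two forming bonds stand at 37% of their change in bond order at the transition state of the endo substituted carbon at oxygen path. The path shows a barrier on the endo substituted carbon at oxygen path of 8.8 kcal/mol in electronic energy above the separated molecules at ωB97M-V/def2-TZVP//B3LYP-D3(BJ)/def2-SVP in the gas phase.

And under its exo name? The computed saddle point has lengths of 2.17 Å for C2-C4 and 2.19 Å for O7-C5 at the transition state of the exo substituted carbon at oxygen path, along with a synchronicity of 0.89 at the transition state of the exo substituted carbon at oxygen path. On average the two forming bonds stand at 35% of their change in bond order at the transition state of the exo substituted carbon at oxygen path. This path has a barrier on the exo substituted carbon at oxygen path of 5.0 kcal/mol in electronic energy above the separated molecules at ωB97M-V/def2-TZVP//B3LYP-D3(BJ)/def2-SVP in the gas phase.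

With all four barriers in place, how do they stand against one another? The lowest barrier in electronic energy above the separated molecules at ωB97M-V/def2-TZVP//B3LYP-D3(BJ)/def2-SVP in the gas phase in the series is 5.0 kcal/mol, on the exo substituted carbon at oxygen path. The series spans a range of 4.3 kcal/mol between the lowest and the highest value of the barrier in electronic energy above the separated molecules at ωB97M-V/def2-TZVP//B3LYP-D3(BJ)/def2-SVP in the gas phase in the series. The exo substituted carbon at oxygen path is favoured over the endo substituted carbon at carbon path, of the paths computed. Across the fork, going from the exo substituted carbon at oxygen path to the endo substituted carbon at carbon path raises the barrier in electronic energy above the separated molecules at ωB97M-V/def2-TZVP//B3LYP-D3(BJ)/def2-SVP in the gas phase by 2.8 kcal/mol, from 5.0 kcal/mol to 7.8 kcal/mol.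

How do the endo and exo names compare within each way of joining the atoms? With the substituted carbon bonded to carbon, the barrier in electronic energy above the separated molecules at ωB97M-V/def2-TZVP//B3LYP-D3(BJ)/def2-SVP in the gas phase on the endo substituted carbon at carbon path, 7.8 kcal/mol, is lower than that on the exo substituted carbon at carbon path, 9.3 kcal/mol. With the substituted carbon bonded to oxygen, the barrier in electronic energy above the separated molecules at ωB97M-V/def2-TZVP//B3LYP-D3(BJ)/def2-SVP in the gas phase on the exo substituted carbon at oxygen path, 5.0 kcal/mol, is lower than that on the endo substituted carbon at oxygen path, 8.8 kcal/mol.

Where on the way from reactants to products do the saddle points stand? In the calculation, the transition state is early in all four paths.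

What remains is the energy of the four products against the separated starting molecules. The calculation orders them like this, in rising order of the reaction energy in electronic energy between the separate, relaxed molecules of the two sides at ωB97M-V/def2-TZVP//B3LYP-D3(BJ)/def2-SVP in the gas phase: the exo substituted carbon at oxygen path, -41.6 kcal/mol; the endo substituted carbon at oxygen path, -40.4 kcal/mol, and the exo substituted carbon at carbon path, -39.5 kcal/mol, and the endo substituted carbon at carbon path, -39.4 kcal/mol, about the same. Within each way of joining the atoms, the gap between the endo and exo reaction energies can only come from the conformers computed.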